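`[H]/N=[C:1](\[C:6](N)=O)[N:3](C)[C:5](C)=O`

Four reacting atoms make the ring at the saddle point of this step, C1, N3, C5 and C6, and the reaction as drawn is `[H]/N=[C:1](\[C:6](N)=O)[N:3](C)[C:5](C)=O>>C[N:3]=[C:1]=N.C[C:5](=O)[C:6](N)=O`. In this step, as in every member of its class, a carbon-carbon bond forms, a carbon-carbon bond breaks, a carbon-nitrogen bond breaks and a carbon-nitrogen single bond becomes a double bond; the members are steps that start from one molecule, all from two public data sets and recomputed here. Membership goes by the changing bonds and by which of them share an atom, not by what else the molecule bears; the largest member has 10 non-hydrogen atoms.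

The reactant `[H]/N=[C:1](\[C:6](N)=O)[N:3](C)[C:5](C)=O` is a single open chain. C1 is an imine carbon: its double bond goes to a nitrogen bearing one hydrogen, and its two single bonds go to N3 and C6. C6 is the carbonyl carbon of a primary amide group, with its oxygen and its amino group. N3 is a tertiary nitrogen, bonded to C1, to C5 and to a methyl group. C5 is the carbonyl carbon of an acetyl group, with its oxygen and a methyl group of its own, and this makes N3-C5 an amide bond. C5 and C6 are linked only through N3 and C1.

In this step C1-C6 breaks and N3-C5 breaks. C6-C5 forms, and N3-C1 rises to a double bond. Two molecules result. The new bond joins the two carbonyl carbons in `C[C:5](=O)[C:6](N)=O`, a keto amide in which C5 bears the methyl group and its oxygen, and C6 bears the amino group and its oxygen. The other product, `C[N:3]=[C:1]=N`, is a carbodiimide: C1 now bears two double bonds, one to N3 and one to the nitrogen with the hydrogen, and N3 bears the methyl group as its one remaining substituent.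

One level throughout, B3LYP-D3(BJ)/def2-SVP, gas phase, geometries and harmonic frequencies included; in this class one molecule passes through the saddle point; each barrier is taken from the minimum at the reactant end of the path. Zero-point energy is what a molecule's vibrations keep at absolute zero; a barrier takes in its change from starting point to saddle point. For this step the calculation gives 76.2 kcal/mol in electronic energy and 72.6 kcal/mol with zero-point energy: its correction is -3.6 kcal/mol. 151 steps of the class are counted: their median correction is -3.2 kcal/mol, and four of five run from -4.2 kcal/mol to -2.4 kcal/mol; this step's correction lies inside that range. For a further step of the class: its electronic barrier less 3.2 kcal/mol, margin 1.0 kcal/mol: enough in at least four of five counted steps. Here: 76.2 kcal/mol less 3.2 kcal/mol leaves 73.0 kcal/mol, against 72.6 kcal/mol computed: 0.4 kcal/mol apart, inside the margin.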